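Which bonds are gone and which are new between the two sides of `COc1ccc([C:4]2=[C:1](C(F)(F)F)[CH2:6][S:9](=O)(=O)[CH2:3]2)cc1>>COc1ccc([C:4]([C:1](C(F)(F)F)=[CH2:6])=[CH2:3])cc1.O=[S:9]=O`, and which groups stand at the atoms that react? The step drawn here, read from left to right, is a cheletropic loss of sulfur dioxide from a 3-sulfolene to a diene. A para-methoxyphenyl group sits on C4 and a trifluoromethyl group on C1, and these two carbons share the double bond of the ring. Next to them lie the methylene carbons: C3 is bonded to C4, C6 to C1, and both are bonded to S9, which carries two oxygens. The left side is a single molecule, a cyclic sulfone whose five-membered ring holds four carbons and one sulfur. The right side holds two molecules: the open-chain diene `[CH2:3]=[C:4]([C:1](=[CH2:6])C(F)(F)F)c1ccc(OC)cc1` and sulfur dioxide `O=[S:9]=O`. Two bonds break, C6-S9 and C3-S9, and with them S9 leaves the carbon frame with both its oxygens. No pair of atoms that stands unbonded on the left is bonded on the right. The new bonding lies in the carbon chain: C6-C1 rises to a double bond, C4-C3 rises to a double bond, and C1-C4 drops to a single bond. The methylene carbons C3 and C6 become the two terminal carbons of the diene, and C1 and C4 are its inner carbons. Everything here is at B3LYP-D3(BJ)/def2-SVP in the gas phase, the geometries and harmonic frequencies too; in this class one molecule becomes two; each reaction energy is the difference between the separate, relaxed molecules of the two sides: what the product side has, less what the reactant side has; free energies are for ideal gases at 298.15 K, each species at 1 atm. A correction of -16.3 kcal/mol leads from this step's reaction energy of 9.0 kcal/mol in electronic energy to -7.3 kcal/mol in free energy. -13.9 kcal/mol is the entropy term by itself: splitting one molecule into two trades vibration for translation and rotation; zero-point energy and thermal enthalpy make up the other -2.4 kcal/mol of the correction. Taking every class together, over 8,144 computed steps in which one molecule becomes two, none larger than 24 non-hydrogen atoms, the correction has a median of -15.1 kcal/mol, and four in five lie between -17.1 kcal/mol and -13.3 kcal/mol; for a step whose class is not counted, that gives: electronic reaction energy less 15.1 kcal/mol, margin 2.0 kcal/mol. That margin comes from the steps counted, most of which lose a small molecule, and does not hold for every class: many steps that split a molecule take off about 18 kcal/mol. Within the class, over 493 counted steps, the correction has its median at -16.5 kcal/mol; -17.4 kcal/mol to -15.9 kcal/mol holds four of five; the step told here stands inside that range. On a further step of the class the estimate of the reaction energy in free energy is its electronic reaction energy less 16.5 kcal/mol, give or take 0.9 kcal/mol, that range's farthest reach from its median; it is the correction's spread that the margin measures: how accurate the reaction energy is at this level is another matter. This step by the coarser rule: -6.1 kcal/mol, against -7.3 kcal/mol from the calculation, a gap of 1.2 kcal/mol, inside that rule's margin of 2.0 kcal/mol. The class's rule on this step: 9.0 kcal/mol less 16.5 kcal/mol gives -7.5 kcal/mol, 0.2 kcal/mol from the computed -7.3 kcal/mol, inside the class's margin of 0.9 kcal/mol; on this step the class's rule is the closer of the two. With the geometries unchanged, a better level, ωB97M-V/def2-TZVP, gives this step an electronic reaction energy of +17.3 kcal/mol.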